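A: The bond to make in `C/[C:6]([N:8]=[N+:3]=[N-:2])=[N:5]\c1cccc(F)c1>>C[c:6]1[n:8][n:3][n:2][n:5]1-c1cccc(F)c1` is N5-N2, and as drawn no bond breaks.

B: Which atoms does that new bond join?

A: N2 is the terminal nitrogen of the azide chain N8, N3, N2, and N5 is the imine nitrogen that carries the meta-fluorophenyl group.

B: What links those two nitrogens in the reactant?

A: C6 links them: it holds N5 by a double bond and N8 by a single bond, and the methyl group is its third substituent. Closing N5-N2 therefore makes a ring of five atoms: C6, N8, N3, N2 and N5.

B: And the two bonds at C6?

A: C6-N8 rises to a double bond, and N5-C6 drops to a single bond.

B: Does the drawn double bond put N5 on the right side for this closure?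

A: As drawn, the meta-fluorophenyl group stands on the same side of that double bond as the methyl group, and the azide chain stands across from it. So the side of N5 that bears no substituent lies toward the chain.

B: What of the formal charges?

A: The reactant is drawn with a plus on N3 and a minus on N2, and the product is drawn with none.

B: Do the two outer groups take part?

A: The methyl group stays on C6 and the meta-fluorophenyl group stays on N5 in both structures. The reactant is a single molecule, so the new ring closes within it.

B: Energies are electronic, at B3LYP-D3(BJ)/def2-SVP; the barrier is counted from the minimum at the reactant end of the path; each number in a solvent rests on single points at the gas-phase geometries and is set against the gas phase; 0.5 kcal/mol or less counts as about the same.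

A: The closure of N5-N2 has a barrier of 14.4 kcal/mol in the gas phase.

B: The conductor-like model lowers the barrier by 0.5 kcal/mol in acetonitrile and lowers it by 0.3 kcal/mol in toluene: both count as about the same as in the gas phase.

A: SMD lowers the barrier by 1.2 kcal/mol in acetonitrile and lowers it by 0.9 kcal/mol in toluene.

B: Between the conductor-like model and SMD the barrier differs most for acetonitrile: by 0.7 kcal/mol, SMD's being the lower.

A: By charge is meant the IAO charge.

B: The labelled atoms are C6 and the nitrogens N5, N8, N3 and N2, and the bonds that change at them are N5-N2, which forms, C6-N8, which rises to a double bond, N5-C6 and N8-N3, which each drop to a single bond, and N3-N2.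

A: Signs aside, the labelled atoms bear 0.26 e less charge at the transition state than at the reactant end of the path.

B: Of every 100 steps computed alike whose labelled atoms bear over 0.10 e less charge, signs aside, at the transition state, acetonitrile in the conductor-like model lowers the barrier in 31, leaves it about the same in 36 and raises it in 33: this step is one of the 36 with about the same barrier; in SMD acetonitrile lowers this step's barrier.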